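`CCC(=O)[C@:7](C)([CH2:1][CH:4]=[CH2:3])[CH:2]=[CH2:8]`

Six atoms carry every change in this step: C7, C1, C4, C3, C8 and C2, and at the saddle point they form a ring of six atoms, in a boat shape, with the ketone carbonyl s-cis to the forming C7-C2 double bond. What does the drawn reactant `CCC(=O)[C@:7](C)([CH2:1][CH:4]=[CH2:3])[CH:2]=[CH2:8]` offer? C7 is a quaternary carbon. It bears a methyl group, the ketone carbonyl, an allyl arm through C1 and a vinyl arm through C2. The ends of the two arms, C3 and C8, are unbonded. In the product `CCC(=O)/[C:7](C)=[CH:2]\[CH2:8][CH2:3][CH:4]=[CH2:1]` these two ends are joined. Reading one structure against the other gives the list of changes. C3-C8 forms. C1-C7 breaks. C4-C1 rises to a double bond and C7-C2 rises to a double bond, while C3-C4 drops to a single bond and C2-C8 drops to a single bond. The new double bond at C7 now stands next to the carbonyl group.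

What has to be known next? How high is the saddle point above the reactant, and how does the product compare in energy with the reactant? A number needs its convention, and here it is: unless something else is named, an energy here is an electronic energy at B3LYP-D3(BJ)/def2-SVP in the gas phase, and a barrier is counted from the reactant at its lowest located minimum. The saddle point and the minima on both sides were optimised at B3LYP-D3(BJ)/def2-SVP; every other level is a single point on those geometries. The optimisation's own level yields a barrier in electronic energy above the reactant at its lowest located minimum at B3LYP-D3(BJ)/def2-SVP in the gas phase that comes to 34.3 kcal/mol. For the two sides it yields a -4.6 kcal/mol reaction energy in electronic energy between the separate, relaxed molecules of the two sides at B3LYP-D3(BJ)/def2-SVP in the gas phase.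

How does the number read once the dispersion term is taken away? The calculation then finds a barrier in electronic energy above the reactant at its lowest located minimum at B3LYP/def2-SVP//B3LYP-D3(BJ)/def2-SVP in the gas phase that comes to 36.9 kcal/mol. Put as a shift, at B3LYP-D3(BJ)/def2-SVP, in electronic energy, the D3(BJ) dispersion term lowers the barrier, counted from the reactant at its lowest located minimum, by 2.5 kcal/mol.

What does another functional with the same basis set say? As for that level, set against B3LYP-D3(BJ)/def2-SVP, PBE0-D3(BJ)/def2-SVP//B3LYP-D3(BJ)/def2-SVP raises the barrier, counted from the reactant at its lowest located minimum, by 4.1 kcal/mol, both in electronic energy in the gas phase.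

And a third functional, with two other basis sets? One of them returns a barrier in electronic energy above the reactant at its lowest located minimum at M06-2X/def2-TZVP//B3LYP-D3(BJ)/def2-SVP in the gas phase that comes to 42.6 kcal/mol, with a -1.9 kcal/mol reaction energy in electronic energy between the separate, relaxed molecules of the two sides at M06-2X/def2-TZVP//B3LYP-D3(BJ)/def2-SVP in the gas phase. Against the geometry's own level, set against B3LYP-D3(BJ)/def2-SVP, M06-2X/def2-TZVP//B3LYP-D3(BJ)/def2-SVP raises the barrier, counted from the reactant at its lowest located minimum, by 8.3 kcal/mol, both in electronic energy in the gas phase. The other basis set comes with a barrier in electronic energy above the reactant at its lowest located minimum at M06-2X/6-311+G(d,p)//B3LYP-D3(BJ)/def2-SVP in the gas phase that comes to 42.8 kcal/mol. Here set against B3LYP-D3(BJ)/def2-SVP, M06-2X/6-311+G(d,p)//B3LYP-D3(BJ)/def2-SVP raises the barrier, counted from the reactant at its lowest located minimum, by 8.4 kcal/mol, both in electronic energy in the gas phase.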